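In `C[C:4]#[N+:6][O-:8]` the reacting carbon C4 carries a methyl group and is joined through N6 to the terminal oxygen O8, which bears the formal negative charge. In `[CH2:5]=[C:7](COC)C(=O)OC` the alkene carbon C7 carries both a methyl ester group and a methoxymethyl group, whereas C5 is an unsubstituted methylene end. Two bonds form, C4-C5 and O8-C7, and the product `COC[C@:7]1(C(=O)OC)[CH2:5][C:4](C)=[N:6][O:8]1` contains a ring of five atoms in which C7 has become a quaternary centre. At the transition state the reacting atoms form a ring of five atoms, with the ester carbonyl group s-cis to the reacting C5-C7 double bond.

The forecaster reasoned that additions of this dipole to acrylate-type alkenes have moderate barriers in the gas phase. It reasoned that the extra branching substituent on the alkene would add something to that barrier. For the reaction energy the forecaster argued that two pi bonds are traded for two sigma bonds, and that the dipole gives up its high-energy character on entering a stable ring. It expected the lost conjugation between ester and alkene and the newly made quaternary centre to take a little away from the energy released.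

A convention is needed at this point: energies are given in electronic energy at ωB97M-V/def2-TZVP//B3LYP-D3(BJ)/def2-SVP in the gas phase, unless something else is named, and a barrier is counted from the separated molecules. The saddle point then stands at a barrier of 10.9 kcal/mol in electronic energy above the separated molecules at ωB97M-V/def2-TZVP//B3LYP-D3(BJ)/def2-SVP in the gas phase. On this height, the blind forecast of 12.5 kcal/mol for the barrier in electronic energy above the separated molecules at ωB97M-V/def2-TZVP//B3LYP-D3(BJ)/def2-SVP in the gas phase was 1.6 kcal/mol too high, which counts as a hit. The product side lies at a -48.6 kcal/mol reaction energy in electronic energy between the separate, relaxed molecules of the two sides at ωB97M-V/def2-TZVP//B3LYP-D3(BJ)/def2-SVP in the gas phase. The blind forecast of -48.0 kcal/mol for the reaction energy in electronic energy between the separate, relaxed molecules of the two sides at ωB97M-V/def2-TZVP//B3LYP-D3(BJ)/def2-SVP in the gas phase was 0.6 kcal/mol too high, which counts as a hit.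

The same saddle point can be quoted in other kinds of energy. As a start, going from electronic energy to electronic energy with zero-point energy at B3LYP-D3(BJ)/def2-SVP in the gas phase raises the barrier, counted from the separated molecules, by 1.1 kcal/mol. The enthalpy of activation is the difference in enthalpy between the transition state and its reference, that is, the electronic energy with zero-point and thermal terms included. For this system going from electronic energy to enthalpy at B3LYP-D3(BJ)/def2-SVP in the gas phase moves the barrier, counted from the separated molecules, by 0.5 kcal/mol, which counts as about the same. The free energy comes next, and the calculation yields a barrier of 23.5 kcal/mol in free energy (harmonic, 1 atm) above the separated molecules at ωB97M-V/def2-TZVP//B3LYP-D3(BJ)/def2-SVP in the gas phase. With the low modes treated after Grimme the result is a barrier of 24.3 kcal/mol in free energy (low modes after Grimme, 1 atm) above the separated molecules at ωB97M-V/def2-TZVP//B3LYP-D3(BJ)/def2-SVP in the gas phase. The change of standard state leaves a barrier of 21.7 kcal/mol in free energy (harmonic, 1 M) above the separated molecules at ωB97M-V/def2-TZVP//B3LYP-D3(BJ)/def2-SVP in the gas phase, and with both changes applied the saddle point shows a barrier of 22.5 kcal/mol in free energy (low modes after Grimme, 1 M) above the separated molecules at ωB97M-V/def2-TZVP//B3LYP-D3(BJ)/def2-SVP in the gas phase.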